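`CCC(=O)[C@H:7]1[CH2:1][C:8](C(F)(F)F)=[N:5]1>>CCC(=O)/[CH:7]=[N:5]/[C:8](C(F)(F)F)=[CH2:1]`

`FC(F)(F)[C:8]1=[N:5][C@H:7](C2CC2)[CH2:1]1>>FC(F)(F)[C:8](/[N:5]=[CH:7]/C1CC1)=[CH2:1]`

Each of the two reactions drawn here, read from left to right, is a four-electron ring opening of a 1-azetine.

The two structures differ in the group on C7: the propanoyl member carries a propanoyl group there, joined through its carbonyl carbon, and the cyclopropyl member carries a cyclopropyl ring, joined through one of its three ring carbons. All remaining atoms are drawn alike. Each reactant is a four-membered ring of C1, C8, N5 and C7, with a double bond between C8 and N5, a methylene at C1, a trifluoromethyl group on C8, and a hydrogen beside the varied group on the stereocentre C7. In both reactions C1-C7 breaks and the ring opens; no new pair of atoms is joined. C1-C8 rises to a double bond, N5-C7 rises to a double bond, and C8-N5 drops to a single bond. The varied group stands directly on C7, one end of the breaking bond. The products are open chains running C1, C8, N5, C7: a terminal methylene, then C8 with the trifluoromethyl group, then the nitrogen, then C7 with its hydrogen and the varied group. The ketone of the propanoyl member and the three-membered ring of the cyclopropyl member stand intact in the products.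

Both members' barriers are counted from the reactant at its lowest located minimum; all barriers here are electronic energies in the gas phase; at 1.0 kcal/mol or less a gap counts as too close to call; no structure is optimised anew for either level: the geometries are those of B3LYP-D3(BJ)/def2-SVP.

At B3LYP/def2-SVP one finds a barrier of 31.8 kcal/mol for the propanoyl member and of 29.2 kcal/mol for the cyclopropyl member; the gap is 2.6 kcal/mol, and the lower barrier is the cyclopropyl member's.

The barriers at B3LYP-D3(BJ)/def2-SVP are 31.7 kcal/mol for the propanoyl member and 29.2 kcal/mol for the cyclopropyl member: the two lie 2.5 kcal/mol apart, and the cyclopropyl member has the lower barrier.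

Between B3LYP/def2-SVP and B3LYP-D3(BJ)/def2-SVP the two barriers move by -0.1 kcal/mol (the propanoyl member) and 0.0 kcal/mol (the cyclopropyl member): the gap (the cyclopropyl member's barrier less the propanoyl member's) goes from -2.6 kcal/mol to -2.5 kcal/mol and so moves by 0.1 kcal/mol.

Taking the counted pairs of the class together, 399 pairs of 336 reactions, a barrier's move has a median size of 0.3 kcal/mol, a gap's move one of 0.2 kcal/mol, and eight of ten gaps move by no more than 0.8 kcal/mol; among the 266 pairs with a called gap at B3LYP/def2-SVP the order is the same at B3LYP-D3(BJ)/def2-SVP for 254, the other way round for none and too close to call for 12; this pair is among those counted.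

For a further pair of this class, the gap at B3LYP-D3(BJ)/def2-SVP is usually found within 0.8 kcal/mol of the gap at B3LYP/def2-SVP; the barriers themselves move somewhat further: 0.3 kcal/mol in the median against 0.2 kcal/mol, less than twice as far; how true either level is lies outside these numbers.

This pair's own move of the gap, 0.1 kcal/mol, lies within the 0.8 kcal/mol of eight in ten; the order of the two holds, with the cyclopropyl member the lower at B3LYP/def2-SVP as at B3LYP-D3(BJ)/def2-SVP.

How often such an estimate holds was counted on some computed cases of the class; for further cases it may hold less often.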